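`COC(OC)[C@H:9]1[S:4][CH:7]=[C:5]1C`

What does exchanging the group on C9 do to the ring opening of the dimethoxymethyl member, `COC(OC)[C@H:9]1[S:4][CH:7]=[C:5]1C>>COC(OC)/[CH:9]=[C:5](\C)[CH:7]=[S:4]`, and of the isopropoxy member, `CC(C)O[C@@H:9]1[C:5](C)=[CH:7][S:4]1>>CC(C)O/[CH:9]=[C:5](\C)[CH:7]=[S:4]`?

The bond to be broken is S4-C9, and no bond has to form between atoms that are not yet joined. The rest of the change lies in the bonds of the chain: in the drawn product, S4-C7 rises to a double bond, C5-C9 rises to a double bond, and C7-C5 drops to a single bond.

The varied group stands directly on a reacting atom. C9 is one end of the breaking bond, and it carries the group that differs: a dimethoxymethyl group, joined to C9 through carbon, in one member, and an isopropoxy group, joined to C9 through oxygen, in the other. The methyl group on C5 and the hydrogen on C7 stand in both members.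

What is open can be put as questions. How high is the barrier in each member? How long is S4-C9 at each transition state? What charge sits on S4 and on C9 at that point? Where does each step end?

The barrier comes first. Unless something else is named, an energy here is an electronic energy at ωB97M-V/def2-TZVP on geometries from B3LYP-D3(BJ)/def2-SVP in the gas phase and a barrier is counted from the reactant at its lowest located minimum. Across the pair, from the isopropoxy member to the dimethoxymethyl member the barrier in electronic energy above the reactant at its lowest located minimum at ωB97M-V/def2-TZVP//B3LYP-D3(BJ)/def2-SVP in the gas phase goes up by 15.3 kcal/mol, from 14.4 kcal/mol to 29.7 kcal/mol. To see how far this hangs on the method, note that the barrier in electronic energy above the reactant at its lowest located minimum at B3LYP-D3(BJ)/def2-SVP in the gas phase for the isopropoxy member, 8.8 kcal/mol, is lower than that for the dimethoxymethyl member, 23.6 kcal/mol.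

Now to the two transition states. The charges are IAO charges and the bond orders are of Wiberg's kind, in the IAO basis, at B3LYP-D3(BJ)/def2-SVP. The transition state is central in both members. The bond to ask about next is S4-C9, the one that breaks at the changed atom. How long is it at the saddle point? S4-C9 at the transition state of the isopropoxy member, 2.47 Å, and that bond at the transition state of the dimethoxymethyl member, 2.47 Å, are about the same.

The charges come next, starting at the sulfur end of the breaking bond. On that atom, the charge on S4 at the transition state of the isopropoxy member, -0.19 e, is more negative than that at the transition state of the dimethoxymethyl member, -0.07 e. At the other end, on the atom that carries the varied group, the charge on C9 at the transition state of the isopropoxy member, 0.16 e, is more positive than that at the transition state of the dimethoxymethyl member, -0.06 e.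

The end of the step remains. Both drawn products carry a carbon-sulfur double bond at C7 and a carbon-carbon double bond between C5 and C9. For these end points, the reaction energy in electronic energy between the reactant and the product, each at its lowest located minimum at ωB97M-V/def2-TZVP//B3LYP-D3(BJ)/def2-SVP in the gas phase for the dimethoxymethyl member, 1.4 kcal/mol, is higher than that for the isopropoxy member, -9.6 kcal/mol.

Does the charge on S4 at the transition state go along with the barrier here?

In this pair the lower barrier in electronic energy above the reactant at its lowest located minimum at ωB97M-V/def2-TZVP//B3LYP-D3(BJ)/def2-SVP in the gas phase goes with the more negative charge on S4 at the transition state.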